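`Brc1ccc([C:1]([CH:8]=[C:5]=[O:9])=[O:2])cc1.C[C:6]#[CH:10]>>C[c:6]1[c:5](=[O:9])[cH:8][c:1](-c2ccc(Br)cc2)[o:2][cH:10]1`

`C1CCC([C:1]([CH:8]=[C:5]=[O:9])=[O:2])C1.C[C:6]#[CH:10]>>C[c:6]1[c:5](=[O:9])[cH:8][c:1](C2CCCC2)[o:2][cH:10]1`

Read from left to right, both reactions drawn here are of one class: each is a [4+2] cycloaddition of an alpha-oxoketene with an alkyne to a 4H-pyran-4-one.

One thing differs between the two drawings: the group on C1, a 4-bromophenyl group in the 4-bromophenyl member and a cyclopentyl group in the cyclopentyl member. The 4-bromophenyl group is a benzene ring with bromine opposite the point of attachment; the cyclopentyl group is a saturated five-membered carbon ring. The rest of both drawings is the same. Each member starts from a ketene with a ketone next to it: C1 is the ketone carbon, double-bonded to O2 and joined to C8, a CH that is double-bonded to C5, and C5 is double-bonded to O9. The partner in both is propyne: C6 carries the methyl group and is triple-bonded to C10, the terminal CH. Two bonds form, O2-C10 and C5-C6, and they close a six-membered ring of O2, C1, C8, C5, C6 and C10. In that ring, O2-C1 drops to a single bond, C1-C8 rises to a double bond, C8-C5 drops to a single bond and C10-C6 drops to a double bond. No atom leaves. The changed group sits on C1, which takes on no new partner; C1 is bonded to O2, one end of the new O2-C10 bond. Each product is a ring ketone with O9 on C5, the methyl group on C6 and the member's own group on C1.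

The barriers are given in electronic energy, all of them at B3LYP-D3(BJ)/def2-SVP; either member's barrier starts from the separated molecules; gaps of 1.0 kcal/mol or less are left uncalled; each structure is the one optimised in the gas phase, with the solvent model added by a single-point calculation.

In the gas phase the barrier is 16.3 kcal/mol for the 4-bromophenyl member and 18.1 kcal/mol for the cyclopentyl member, a gap of 1.8 kcal/mol with the 4-bromophenyl member as the lower.

For the 4-bromophenyl member the barrier in a conductor-like polarizable continuum model of acetonitrile is 19.7 kcal/mol, for the cyclopentyl member it is 21.1 kcal/mol; the gap is 1.4 kcal/mol, and the lower barrier is the 4-bromophenyl member's.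

With the change of medium the 4-bromophenyl member's barrier moves by +3.4 kcal/mol and the cyclopentyl member's by +3.0 kcal/mol; the cyclopentyl member's barrier less the 4-bromophenyl member's makes a gap of +1.8 kcal/mol before the change and of +1.4 kcal/mol after, a move of 0.4 kcal/mol.

Among 301 counted pairs that 218 reactions of the class form, a gap moves by 0.4 kcal/mol in the median where a barrier moves by 2.6 kcal/mol (sizes alone), and by 0.7 kcal/mol or less in eight pairs of ten; where the gap is called in the gas phase, in 196 pairs, the order holds in the conductor-like model of acetonitrile in 170, turns in 2 and is too close to call in 24; this pair is among those counted.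

With a further pair of the class in view, the gap in the gas phase stands for the gap in the conductor-like model of acetonitrile, give or take 0.7 kcal/mol in eight cases of ten; a single barrier is another matter: its median move, 2.6 kcal/mol, is at least twice the gap's, 0.4 kcal/mol; these numbers leave aside how near the continuum model comes to the truth.

Here the gap moves by 0.4 kcal/mol, which is within the allowance of 0.7 kcal/mol; the pair's order holds: the 4-bromophenyl member has the lower barrier in the gas phase and in the conductor-like model of acetonitrile.

How often such an estimate holds was counted on some computed cases of the class; for further cases it may hold less often.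

The gas-phase barriers are better taken from ωB97M-V/def2-TZVP, which on the same geometries gives 24.5 kcal/mol for the 4-bromophenyl member and 25.8 kcal/mol for the cyclopentyl member.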